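In `CC(C)(C)[CH2:9][C:8](=O)[CH:7]=[N+:1]=[N-:4]>>CC(C)(C)[CH2:9][CH:7]=[C:8]=O.[N:1]#[N:4]`, which bonds have to be made and which broken, and what sits at the atoms that react?

The step drawn here, read from left to right, is a Wolff rearrangement.

Start with the bonds: C9-C7 forms, C9-C8 breaks and C7-N1 breaks. The reactant is an open chain, a diazo ketone. C8 is its carbonyl carbon, bonded to oxygen, to C7 and to C9. C7 carries one hydrogen and the diazo group, in which N1 bears the formal positive charge and N4 the formal negative charge. C9 is a methylene carbon, and its other neighbour is a carbon with three methyl groups. That methylene group passes from C8 to C7, with its chain attached. N1 and N4 leave as dinitrogen, a neutral molecule in which a triple bond joins the two atoms; the reactant has them drawn with a double bond. The other product is a ketene. C8-C7 rises to a double bond, which gives C8 two double bonds, one to oxygen and one to C7. C7 carries its hydrogen and C9.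

Barriers are heights above the reactant at its lowest located minimum; every barrier here is an electronic energy at B3LYP-D3(BJ)/def2-SVP; a solvent model enters by single points alone, on the geometries optimised in the gas phase. This step's barrier stands at 43.0 kcal/mol in a conductor-like polarizable continuum model of acetonitrile and at 43.7 kcal/mol in the SMD (solvation model based on density) continuum model of acetonitrile; that makes a shift of +0.7 kcal/mol. Among the steps counted for the class, 110 in all, the shift of the barrier has +0.6 kcal/mol as its median and +0.3 kcal/mol to +0.8 kcal/mol as the span of eight in ten; this step is one of the counted; it lies within that span. For a further step that belongs to this class, its barrier in the conductor-like model of acetonitrile plus 0.6 kcal/mol stands for the one in the SMD model of acetonitrile, the margin being 0.3 kcal/mol, the span's greatest distance from the median; the margin is as wide as the shift scatters in the class and says nothing of a model's accuracy. Worked through for this step, 43.0 kcal/mol plus 0.6 kcal/mol equals 43.6 kcal/mol; in the SMD model of acetonitrile the calculation finds 43.7 kcal/mol, so that 0.1 kcal/mol lies between the two, inside the margin; without the 0.6 kcal/mol of the rule the gap is 0.7 kcal/mol. On the same geometries the more reliable ωB97M-V/def2-TZVP puts this step's gas-phase barrier 10.3 kcal/mol lower than B3LYP-D3(BJ)/def2-SVP does.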